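The reaction is drawn as `CC(C)O[C@H:7]1[CH2:2][C:4](c2ccccc2)=[N:1]1>>CC(C)O/[CH:7]=[N:1]/[C:4](c1ccccc1)=[CH2:2]`.

The step drawn here, read from left to right, is a four-electron ring opening of a 1-azetine.

What sits on and next to the atoms of the reactant's ring? The reactant holds a four-membered ring of three carbons and one nitrogen: N1, C2, C4 and C7. C7 carries an isopropoxy group through its oxygen, along with one hydrogen, and it is a stereocentre, drawn with a defined configuration. C4 carries a phenyl group and no hydrogen. C2 is a methylene group between C4 and C7 and bears nothing beyond its two hydrogens. N1 bears no substituent and is bonded only to C4 and C7.

Where are the double bonds of the ring? There is one, C4-N1, with the phenyl group on its carbon end. The other three ring bonds, C2-C4, C2-C7 and N1-C7, are single. The oxygen of the isopropoxy group therefore stands on the ring carbon bonded to nitrogen.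

How many molecules take part? One reactant gives one product, an isomer of it, and neither bears a formal charge.

Which bonds change? One bond breaks, C2-C7, the ring bond between the methylene carbon and the carbon bearing oxygen. No new sigma bond forms between any two atoms. C2-C4 rises to a double bond, N1-C7 rises to a double bond, and C4-N1 drops to a single bond.

What is new in the product? It is an open chain with two double bonds, joined through nitrogen. One end is a terminal methylene on the phenyl-bearing carbon. The other is a carbon-nitrogen double bond whose carbon holds the isopropoxy group and one hydrogen, with oxygen and C4 drawn on opposite sides of it. The stereocentre of the reactant is gone.

Both barriers count from the reactant at its lowest located minimum, at B3LYP-D3(BJ)/def2-SVP, with geometries and harmonic frequencies of that level, as an ideal gas at 298.15 K and 1 atm; in this class one molecule passes through the saddle point.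

A Gibbs free energy of activation adds to the electronic barrier the changes in zero-point energy, thermal enthalpy and, times minus the temperature, entropy.

In electronic energy 21.3 kcal/mol, in free energy 20.3 kcal/mol: this reaction's correction comes to -1.0 kcal/mol.

Four in five of 329 counted reactions of the class show a correction from -2.4 kcal/mol to -1.1 kcal/mol, median -1.6 kcal/mol; here it lies over that range.

Among these reactions a correction of -1.6 kcal/mol brought the electronic barrier to the one in free energy, within a margin of 0.8 kcal/mol, in at least four cases in five.

What the median correction gives here, 19.7 kcal/mol, misses the computed 20.3 kcal/mol by 0.6 kcal/mol: inside the margin; the margin is the longer of that range's two sides from the median, so a reaction beyond the end nearer the median can still lie inside it.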